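Which bonds change in the step `CC(C)C[C@@H]1C[C@@H:1]2[CH:5]=[N:7][C@H:4]1[N:9]=[N:6]2>>CC(C)C[C@@H]1C[CH:1]=[CH:5][N:7]=[CH:4]1.[N:6]#[N:9]`, and what stands at its reacting atoms? As drawn, from left to right, this step is a retro-Diels-Alder loss of dinitrogen from the bridged adduct of an azine and an alkene or allene. C1 and C4 are the two bridgeheads of the reactant, and each carries one hydrogen. Three bridges of two atoms each link them. One is the nitrogen pair N6 and N9, joined by a double bond, with N6 on C1 and N9 on C4. The second is C5 and N7, also joined by a double bond, with C5 on C1 and N7 on C4. The third joins a methylene on C1 to a ring carbon on C4, and that ring carbon bears the isobutyl group. Two bonds break: C1-N6 and N9-C4. N6-N9 rises to the triple bond of the dinitrogen product. In the six-membered ring of the other product, C1-C5 rises to a double bond, N7-C5 drops to a single bond and C4-N7 rises to a double bond. C1, C5 and C4 each bear one hydrogen in that ring, and N7 bears only its two ring bonds. Harmonic frequencies, geometries and energies all come from B3LYP-D3(BJ)/def2-SVP, gas phase; both barriers are heights above the reactant at its lowest located minimum; throughout this class one molecule passes through the saddle point. The energy that vibrations keep at absolute zero, the zero-point energy, differs between starting point and saddle point: that difference is added to the electronic barrier. On this step a correction of -2.1 kcal/mol links the electronic barrier, 8.2 kcal/mol, to the barrier with zero-point energy, 6.1 kcal/mol. In the 562 steps counted for this class the median correction is -1.9 kcal/mol, four in five from -2.0 kcal/mol to -1.7 kcal/mol; this step's correction lies under that range. A margin of 0.2 kcal/mol around the electronic barrier less 1.9 kcal/mol took in at least four in five of these steps: keep it for a further step. What the median correction gives here, 6.3 kcal/mol, misses the computed 6.1 kcal/mol by 0.2 kcal/mol: inside the margin; the margin is the longer of that range's two sides from the median, so a step beyond the end nearer the median can still lie inside it.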